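`Fc1ccccc1-c1ccsc1[CH:4]=[O:6].[FeH2:7]<-1<-2(<-[C-]#[O+])<-[NH:9](CC[P:1]1(C)C)CC[P:8]2(C)C`

H7a stays on Fe7 on both sides of this step, and the fluorobenzene ring stays bonded to the thiophene ring that carries C4. You asked how steep the climb is for H7b, the hydrogen that does change partners. Here is the step, an iron dihydride beside a thiophene aldehyde: `Fc1ccccc1-c1ccsc1[CH:4]=[O:6].[FeH2:7]<-1<-2(<-[C-]#[O+])<-[NH:9](CC[P:1]1(C)C)CC[P:8]2(C)C>>[FeH+:7]<-1<-2(<-[C-]#[O+])<-[P:8](C)(C)CC[NH:9]2CC[P:1]1(C)C.Fc1ccccc1-c1ccsc1[CH2:4][O-:6]`. The step is a hydride transfer from iron to a carbonyl carbon, which gives an ion pair. In the starting complex Fe7 carries carbon monoxide and an amine pincer with two dimethylphosphino arms, and the hydrogens H7a and H7b complete its set. A neural network potential named OrbMol v2 yielded both energies and geometries. In the drawing C4-H7b forms, and Fe7-H7b breaks. At the start the two drawn molecules make up a single complex.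

The forecaster saw the drawing, the kind of step, the method and a note on the starting form, but no number. The forecaster reasoned that H7b shared Fe7 with a second hydride, H7a, and that these strong donors weakened each other, leaving Fe7-H7b unusually ready to depart as hydride. It judged that the phosphine arms and the amine added to this push, while the carbon monoxide withdrew some density. It expected C4 to be a fairly good acceptor with little crowding, as the fluorophenyl and thiophene groups were mildly withdrawing. It reasoned that the key helper was H9 on N9, hydrogen-bonding to O6 from the start and tightening as charge built there, holding the aldehyde in place during a concerted outer-sphere transfer. Yet nothing in the gas phase screened the alkoxide from the cationic iron fragment, so the forecaster placed the ion pair uphill or only modestly stabilised, and the saddle point somewhat late, with the hydride well on its way to C4. The hydrogen-bonded start added a little more, and the forecaster settled on a modest barrier.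

Now to your question. OrbMol v2 aims to copy ωB97M-V/def2-TZVPD, and a small network trained at that level on like steps corrected the electronic energies. The complex was taken as a singlet throughout. Barriers are counted from the first minimum, in gas-phase electronic energy. Your answer is a climb of 4.0 kcal/mol to the saddle point. The start is one located arrangement of the partners, in one conformer, which need not be the lowest. For the barrier the guess came to 11.0 kcal/mol, 7.0 kcal/mol too high. Electronic energies contain no zero-point energy, while a hydrogen moves in this step. The end lies at -0.3 kcal/mol against the start, which counts as level. The drawing omits it, but at the end H7b is still held by Fe7 as well. H9 stays on N9, and at the end it holds O6 in an ion pair, and its own move was not followed.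

Now follow H7b between its old and new partners. C4-H7b is 1.61 Å at the saddle. On C4-H7b in the transition state the forecaster named 1.60 Å, which is 0.01 Å too short. At the transition state Fe7-H7b is 1.64 Å. On Fe7-H7b in the transition state the forecaster named 1.72 Å, which is 0.08 Å too long. The carbonyl group and the amine read this way: O6-C4 is 1.25 Å in the transition state, and O6···H9 comes to 1.75 Å at the transition state. N9-H9 comes to 1.03 Å in the transition structure. The rest of the metal's grip stays on the same list of atoms. Fe7-N9 comes to 2.06 Å in the transition structure, and Fe7-H7a is 1.54 Å in the transition state. At the transition state Fe7-P1 measures 2.18 Å, and Fe7-P8 is 2.18 Å at the saddle. Bond lengths at the start and the end are left out, as too few were checked.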